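`C[CH3:9].[H]/[N:3]=[C:1](\N)[C:7](C)=[C:5]=C`

Start with what sits where. C9 is a carbon of ethane: it carries a methyl group and three hydrogens, H9 among them. In the other partner N3 is an imine nitrogen with one hydrogen of its own, double-bonded to C1. C1 also bears an amino group and is joined by a single bond to C7. C7 carries a methyl group and is double-bonded to C5. C5 is the central carbon of an allene, with a methylene end on its other side. The chain N3, C1, C7, C5 thus runs from the imine to the middle of the allene.

The step as drawn: `C[CH3:9].[H]/[N:3]=[C:1](\N)[C:7](C)=[C:5]=C>>C=[C:5]([C:7](C)=[C:1](N)[NH2:3])[CH2:9]C`.

Setting the two sides against each other gives the list of changes. Two bonds form and one breaks: C9-C5 forms, N3-H9 forms, C9-H9 breaks. Along the chain, C1-N3 drops to a single bond, C1-C7 rises to a double bond and C7-C5 drops to a single bond. The drawn product keeps the methylene on C5, which now also bears an ethyl group, and C1 ends up with two amino groups. The reacting atoms H9, C9, C5, C7, C1 and N3 form a ring of six atoms at the transition state. The bond orders are of Wiberg's kind, in the IAO basis.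

What would one expect from the structures alone? The forecaster reasoned that ethane has no pi bond to lend, so C9 should begin to bond to C5 only once C9-H9 is substantially loosened. It expected C9-H9 to change before C9-C5. It expected a first stage of hydrogen motion and a second stage of carbon-carbon closure. The forecaster argued that a strong alkane carbon-hydrogen bond must be broken, and it thought the new bonds and the conjugation of the diene would do little to lower the saddle. It expected the transition state to be central because the hard cleavage should have come a good way there.

Now the path itself, with one convention to fix in place: unless something else is named, an energy here is an electronic energy at B3LYP-D3(BJ)/def2-SVP in the gas phase, and a barrier is counted from the complex of the two partners. Along the stretch I watch three distances around H9 and C9, each with its bond order, and the energy beside them.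

2% into the stretch of the path in which the bonds change, the electronic energy at B3LYP-D3(BJ)/def2-SVP in the gas phase stands at 15.7 kcal/mol above the complex of the two partners; C9-C5 is 2.62 Å long (bond order 0.02), N3-H9 is 1.88 Å long (0.06), C9-H9 is 1.10 Å long (0.87).

Next, the top of the climb. Where does the transition state lie? The transition state lies at 42% of the stretch of the path in which the bonds change. The blind forecast that the transition state would be central holds: judged by how far the bond changes have come, the transition state is central.

How high is it? The saddle comes with a barrier in electronic energy above the complex of the two partners at B3LYP-D3(BJ)/def2-SVP in the gas phase that comes to 44.2 kcal/mol. Beside it stands a barrier in electronic energy above the complex of the two partners at ωB97M-V/def2-TZVP//B3LYP-D3(BJ)/def2-SVP in the gas phase that comes to 50.1 kcal/mol. For the height, the blind forecast of 50.0 kcal/mol for the barrier in electronic energy above the complex of the two partners at B3LYP-D3(BJ)/def2-SVP in the gas phase lies 5.8 kcal/mol over the calculated value.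

And the two bonds at H9, C9-H9 and N3-H9: do they change one after the other? Along the path C9-H9 and N3-H9 change together.

Now C9-C5 against those two. C9-C5 is half changed at 50% of the stretch of the path in which the bonds change. At the transition state, N3-H9 is further along than C9-C5, and at the transition state, C9-C5 is less advanced than C9-H9. Sequence at the carbon end: the blind forecast that C9-H9 would change before C9-C5 along the path has the numbers leaning in its favour: they put C9-H9 ahead at the transition state, though not by enough on every measure for a firm call. As to the shape of the path, the forecast that the path would run in two stages does not hold: the path has a single stage.

Then one more point to read, the same three distances in the closing part of the stretch.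

98% into the stretch of the path in which the bonds change, the electronic energy at B3LYP-D3(BJ)/def2-SVP in the gas phase stands at 4.7 kcal/mol above the complex of the two partners; C9-C5 is 1.82 Å long (bond order 0.90), N3-H9 is 1.01 Å long (0.88), C9-H9 is 2.03 Å long (0.02). At 98% of that stretch the path is not yet at its end: the energy there lies 28.9 kcal/mol above the minimum at the product end of the path. The whole step carries a -24.2 kcal/mol reaction energy in electronic energy between the minima at the two ends of the path at B3LYP-D3(BJ)/def2-SVP in the gas phase.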